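A: Start with `C[C:6](=[O:1])[N:5](C)[SiH2:3]c1cccc(Cl)c1`. Si3 carries two hydrogens and a 3-chlorophenyl ring, and it is bonded to N5. N5 also bears a methyl group and C6, the carbonyl carbon, which holds O1 and a methyl group.

B: What happens to it?

A: The reaction as drawn is `C[C:6](=[O:1])[N:5](C)[SiH2:3]c1cccc(Cl)c1>>C/[C:6]([O:1][SiH2:3]c1cccc(Cl)c1)=[N:5]\C`. Si3-O1 forms and Si3-N5 breaks.

B: And the second member?

A: `C[C:6](=[O:1])[N:5](C)[SiH2:3]C1CCCC1` has a cyclopentyl ring on Si3 in place of the aryl ring. Everything else is drawn alike. The varied group sits directly on Si3, the atom that gains one bond and loses another.

B: What would one expect from that change?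

A: The forecaster pictured Si3 as pentacoordinate at the transition state. It reasoned that a group pulling electron density from silicon should ease that arrangement. An aryl ring was thought to pull harder than a saturated ring, with the meta chlorine adding to the pull. The cyclopentyl ring was expected to push density onto silicon. The forecaster expected the 3-chlorophenyl member to have the lower barrier. It also guessed how wide the gap between the two barriers would be.

B: On what footing do the energies stand?

A: What follows is electronic energy at ωB97M-V/def2-TZVP on geometries from B3LYP-D3(BJ)/def2-SVP in the gas phase, with each barrier counted from the minimum at the reactant end of the path, wherever nothing else is named. Now the order of the two members. The blind forecast that the 3-chlorophenyl member would have the lower barrier holds: the barrier in electronic energy above the minimum at the reactant end of the path at ωB97M-V/def2-TZVP//B3LYP-D3(BJ)/def2-SVP in the gas phase for the 3-chlorophenyl member, 11.5 kcal/mol, is lower than that for the cyclopentyl member, 13.2 kcal/mol.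

B: And the gap between them?

A: The barrier in electronic energy above the minimum at the reactant end of the path at ωB97M-V/def2-TZVP//B3LYP-D3(BJ)/def2-SVP in the gas phase of the 3-chlorophenyl member lies 1.7 kcal/mol below that of the cyclopentyl member. On its width, the blind forecast of 2.5 kcal/mol for the gap by which the 3-chlorophenyl member would lie below the other, both barriers taken in electronic energy above the minimum at the reactant end of the path at ωB97M-V/def2-TZVP//B3LYP-D3(BJ)/def2-SVP in the gas phase, came out 0.8 kcal/mol too large, which counts as a hit.

B: Now the transition states. Which bond do you take up next?

A: Si3-O1, the bond that forms at the atom carrying the varied group. The charges are IAO charges and the bond orders are of Wiberg's kind, in the IAO basis, at B3LYP-D3(BJ)/def2-SVP. The two saddle points show lengths of 1.90 Å for Si3-O1 and 2.05 Å for Si3-N5 at the transition state of the 3-chlorophenyl member and lengths of 1.94 Å for Si3-O1 and 2.02 Å for Si3-N5 at the transition state of the cyclopentyl member. Side by side, Si3-O1 at the transition state of the 3-chlorophenyl member, 1.90 Å, is shorter than that bond at the transition state of the cyclopentyl member, 1.94 Å.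

B: And Si3-N5, the bond that breaks, with the charges on the reacting atoms?

A: The two members are about the same in the Si3-N5 distance, the charge on Si3, the charge on N5 and the charge on O1, all at the transition state.

B: Where do they stand on the path?

A: The transition state is central in both members.

B: Where does the step end?

A: The calculation has a reaction energy of 3.8 kcal/mol in electronic energy between the minima at the two ends of the path at ωB97M-V/def2-TZVP//B3LYP-D3(BJ)/def2-SVP in the gas phase for the 3-chlorophenyl member. Beside it stands a reaction energy of 4.8 kcal/mol in electronic energy between the minima at the two ends of the path at ωB97M-V/def2-TZVP//B3LYP-D3(BJ)/def2-SVP in the gas phase for the cyclopentyl member.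

B: And the barriers at the level of the geometries?

A: There the 3-chlorophenyl ring comes with a barrier of 13.9 kcal/mol in electronic energy above the minimum at the reactant end of the path at B3LYP-D3(BJ)/def2-SVP in the gas phase for the 3-chlorophenyl member. The cyclopentyl ring comes with a barrier of 15.4 kcal/mol in electronic energy above the minimum at the reactant end of the path at B3LYP-D3(BJ)/def2-SVP in the gas phase for the cyclopentyl member.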